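`C[C:7](=[O:1])[CH-:3][N+:6]#[C:2]C1OCCO1>>C[c:7]1[o:1][c:2](C2OCCO2)[n:6][cH:3]1`

`C[C:7](=[O:1])[CH-:3][N+:6]#[C:2]c1ccccc1Cl>>C[c:7]1[o:1][c:2](-c2ccccc2Cl)[n:6][cH:3]1`

The two reactions shown share their class: either one, taken from left to right as drawn, is a ring closure of a C-acyl nitrile ylide to an oxazole.

One swap separates the two reactions: C2 carries a 1,3-dioxolan-2-yl ring in the 1,3-dioxolan-2-yl member and a 2-chlorophenyl ring in the 2-chlorophenyl member. Left-hand side, both members: an open chain. An acetyl group, with its methyl on C7 and C7 double-bonded to O1, is attached to C3. C3 carries one hydrogen and the formal negative charge. C3 is bonded to N6, which carries the formal positive charge and is triple-bonded to C2. Right-hand side, both members: a neutral oxazole, a five-membered ring. That ring runs O1, C2, N6, C3, C7 and back to O1, with the methyl still on C7. New on the right: the C2-O1 bond, which closes the ring. Nothing is lost outright. C7-O1 drops to a single bond. C3-C7 rises to a double bond. C2-N6 goes from triple to double. Both formal charges are gone. The changed group sits directly on C2, an atom whose bonds change, on both sides of each reaction. In the 1,3-dioxolan-2-yl member it is attached through the ring carbon between its two oxygens. In the 2-chlorophenyl member it is attached through an aryl carbon, with the chlorine on the neighbouring ring carbon, further off.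

Only the level changes; the reaction energies stay electronic and in the gas phase; right-hand side less left-hand side, taken between the reactant and the product, each at its lowest located minimum: that is either member's reaction energy; lower means further towards the negative; at 1.0 kcal/mol or less apart, two reaction energies are too close to call; the same structures, those optimised at B3LYP-D3(BJ)/def2-SVP, are used at both levels.

The reaction energies at B3LYP/def2-SVP are -39.6 kcal/mol (the 1,3-dioxolan-2-yl member) and -37.1 kcal/mol (the 2-chlorophenyl member): the 1,3-dioxolan-2-yl member is lower in reaction energy by 2.5 kcal/mol.

At B3LYP-D3(BJ)/def2-SVP the 1,3-dioxolan-2-yl member shows a reaction energy of -38.9 kcal/mol, the 2-chlorophenyl member one of -37.8 kcal/mol: the 1,3-dioxolan-2-yl member is lower in reaction energy by 1.1 kcal/mol.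

On paper, the 2-chlorophenyl member's reaction forwards and the 1,3-dioxolan-2-yl member's backwards add up to an exchange, whose energy is the 2-chlorophenyl member's reaction energy less the 1,3-dioxolan-2-yl member's.

Between B3LYP/def2-SVP and B3LYP-D3(BJ)/def2-SVP the shifts in reaction energy are +0.7 kcal/mol for the 1,3-dioxolan-2-yl member, -0.7 kcal/mol for the 2-chlorophenyl member; the difference reads +2.5 kcal/mol at B3LYP/def2-SVP and +1.1 kcal/mol at B3LYP-D3(BJ)/def2-SVP and so changes by 1.4 kcal/mol.

For this class the count runs over 40 pairs, which draw on 41 reactions: the median sizes are 0.6 kcal/mol for the shift of a reaction energy and 0.5 kcal/mol for the change of a difference; in eight pairs out of ten the change stays at 0.7 kcal/mol or less; ranking is possible at B3LYP/def2-SVP for 26 pairs: at B3LYP-D3(BJ)/def2-SVP the ranking comes out the same in 25, opposite in none, too close to call in 1; this pair was itself counted for the class.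

In the case of one more pair from this class, the difference at B3LYP/def2-SVP is kept as the estimate at B3LYP-D3(BJ)/def2-SVP, with 0.7 kcal/mol either way covering eight cases out of ten; the lower member stays the lower in 25 of 26 pairs that can be ranked; a difference changes by 0.5 kcal/mol in the median, a reaction energy on its own shifts by 0.6 kcal/mol: more, though not twice as much; the 0.7 kcal/mol reflects how the differences scatter, not how accurate either level is.

This pair's own difference changes by 1.4 kcal/mol between the two settings, outside the rule's 0.7 kcal/mol; the ranking is the same both times: the 1,3-dioxolan-2-yl member lies lower at B3LYP/def2-SVP and at B3LYP-D3(BJ)/def2-SVP.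

How often such an estimate holds was counted on some computed cases of the class; for further cases it may hold less often.

On the same geometries the more reliable ωB97M-V/def2-TZVP gives reaction energies of -47.0 kcal/mol for the 1,3-dioxolan-2-yl member and -45.8 kcal/mol for the 2-chlorophenyl member.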